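What becomes of the bonds in this reaction: `CC(=O)[C:9]([C:8](C)=[O:2])=[C:4]=[O:6].FC(F)(F)[CH:10]=[O:3]>>CC(=O)[C:9]1=[C:8](C)[O:2][C@H:10](C(F)(F)F)[O:3][C:4]1=[O:6]`?

Let us read the drawing atom by atom, looking at the groups on and next to each reacting atom. In the ketene, C9 is the central carbon. It carries three things: an acetyl group without labels, a second acetyl group whose carbonyl carbon is C8, and a double bond to C4. C8 bears a methyl group and the oxygen O2. C4 has a second double bond, to O6, so C4 stands between C9 and O6 as the middle carbon of the ketene unit. The other molecule is an aldehyde. Its carbon C10 bears a hydrogen and a trifluoromethyl group, and its oxygen O3 is double-bonded to C10.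

Now compare the two sides of the arrow. On the right, O2 is joined to C10 and O3 is joined to C4, so two bonds form: O2-C10 and C4-O3. The product holds a six-membered ring. Walk around it and you pass O2, C8, C9, C4, O3 and C10. The acetyl group without labels stays on C9, the methyl group on C8 and the trifluoromethyl group on C10. C8-C9 rises to a double bond. O2-C8 drops to a single bond, C9-C4 drops to a single bond, and C10-O3 drops to a single bond.

The step drawn here, read from left to right, is a [4+2] cycloaddition of an alpha-oxoketene with a carbonyl compound to a 1,3-dioxin-4-one.

Two things remain open: where the transition state stands on the path, and how high the barrier is. To walk the path we need a common yardstick: barriers are counted from the complex of the two partners; unless something else is named they are given in electronic energy, in the gas phase, at B3LYP-D3(BJ)/def2-SVP. For the bonds, bond orders are Wiberg bond orders in the IAO basis. As for the course of the step, the path runs in one stage.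

Keep your eye on O2 and C10, and on C4 and O3. 4% into the stretch of the path in which the bonds change, the electronic energy at B3LYP-D3(BJ)/def2-SVP in the gas phase stands at 3.7 kcal/mol above the complex of the two partners; O2-C10 is 2.25 Å long (bond order 0.11), C4-O3 is 2.53 Å long (0.04).

Where does the transition state lie? The transition state lies at 43% of the stretch of the path in which the bonds change.

How high is the barrier at that spot? The calculation gives a barrier of 6.2 kcal/mol in electronic energy above the complex of the two partners at B3LYP-D3(BJ)/def2-SVP in the gas phase. A second level on the same geometry gives a barrier of 9.9 kcal/mol in electronic energy above the complex of the two partners at ωB97M-V/def2-TZVP//B3LYP-D3(BJ)/def2-SVP in the gas phase.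

How far have the bond changes come at the transition state? Judged by how far the bond changes have come at the transition state, 24% on average (under 40% early, over 60% late), the transition state is early; the per cent of the stretch says where it lies on the way, which is another measure.

Now back to O2-C10 and C4-O3, the two new bonds. 50% into the stretch of the path in which the bonds change, the electronic energy at B3LYP-D3(BJ)/def2-SVP in the gas phase stands at 6.0 kcal/mol above the complex of the two partners; O2-C10 is 1.92 Å long (bond order 0.35), C4-O3 is 2.03 Å long (0.25). At 50% of that stretch the path is not yet at its end: the energy there lies 31.7 kcal/mol above the minimum at the product end of the path. Over the step as drawn, the optimised structures give a -25.7 kcal/mol reaction energy in electronic energy between the minima at the two ends of the path at B3LYP-D3(BJ)/def2-SVP in the gas phase.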